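Begin with the bonds, and keep the reaction as drawn in front of you: `COC[C@H]1C[C@H:8]2[CH:6]=[CH:1][C@@H:3]1[C:2](=O)[O:5]2>>O=[C:2]=[O:5].COC[C@H]1C[CH:8]=[CH:6][CH:1]=[CH:3]1`. C3-C2 breaks and C8-O5 breaks. Look at the reactant and you see a bridge joining C3 to C8 that runs through C2 and O5, and C2 also carries a doubly bonded oxygen. Cut those two bonds and the whole bridge comes away as `O=[C:2]=[O:5]`, with O5-C2 rising to a double bond.

What becomes of the carbons left behind? C3-C1 rises to a double bond, C6-C8 rises to a double bond, and C1-C6 drops to a single bond. The ring in `COC[C@@H]1C=CC=CC1` has six carbon atoms and a methoxymethyl side chain.

The step drawn here, read from left to right, is a retro-Diels-Alder loss of carbon dioxide from the bicyclic adduct of a 2-pyrone and an alkene.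

So what do you want to know about this step? How high is the saddle point between the two ends? And when somebody quotes you "the barrier", which number do they mean, and how far apart do the candidates stand?

So that you know where you stand, here the level is ωB97M-V/def2-TZVP//B3LYP-D3(BJ)/def2-SVP in the gas phase, energies are told in electronic energy and a barrier is measured from the reactant at its lowest located minimum, save where something else is named. Start from the bare electronic energy, then: the calculation gives a 37.9 kcal/mol barrier at ωB97M-V/def2-TZVP//B3LYP-D3(BJ)/def2-SVP in the gas phase, in electronic energy, above the reactant at its lowest located minimum. Every other number in this lecture is placed against that one.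

What does zero-point energy do to it? Going from electronic energy to electronic energy with zero-point energy at B3LYP-D3(BJ)/def2-SVP in the gas phase lowers the barrier, counted from the reactant at its lowest located minimum, by 2.4 kcal/mol. The step then carries a 35.5 kcal/mol barrier at ωB97M-V/def2-TZVP//B3LYP-D3(BJ)/def2-SVP in the gas phase, in electronic energy with zero-point energy, above the reactant at its lowest located minimum.

And enthalpy? Going from electronic energy to enthalpy at B3LYP-D3(BJ)/def2-SVP in the gas phase lowers the barrier, counted from the reactant at its lowest located minimum, by 2.0 kcal/mol. That leaves the step with a 35.9 kcal/mol barrier at ωB97M-V/def2-TZVP//B3LYP-D3(BJ)/def2-SVP in the gas phase, in enthalpy, above the reactant at its lowest located minimum.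

Free energy is the next stop on our way. Going from electronic energy to free energy (harmonic, 1 atm) at B3LYP-D3(BJ)/def2-SVP in the gas phase lowers the barrier, counted from the reactant at its lowest located minimum, by 3.1 kcal/mol. With every mode treated as harmonic, you arrive at a 34.8 kcal/mol barrier at ωB97M-V/def2-TZVP//B3LYP-D3(BJ)/def2-SVP in the gas phase, in free energy (harmonic, 1 atm), above the reactant at its lowest located minimum.

Can you handle the low modes in another way? Going from electronic energy to free energy (low modes after Grimme, 1 atm) at B3LYP-D3(BJ)/def2-SVP in the gas phase lowers the barrier, counted from the reactant at its lowest located minimum, by 2.9 kcal/mol. The step now shows a 35.0 kcal/mol barrier at ωB97M-V/def2-TZVP//B3LYP-D3(BJ)/def2-SVP in the gas phase, in free energy (low modes after Grimme, 1 atm), above the reactant at its lowest located minimum.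

One choice remains for you to make. The standard state of a free energy for dissolved species is the agreed reference concentration at which each species is counted. Take that reference and the harmonic treatment gives you a 34.8 kcal/mol barrier at ωB97M-V/def2-TZVP//B3LYP-D3(BJ)/def2-SVP in the gas phase, in free energy (harmonic, 1 M), above the reactant at its lowest located minimum. With the low modes after Grimme, you have a 35.0 kcal/mol barrier at ωB97M-V/def2-TZVP//B3LYP-D3(BJ)/def2-SVP in the gas phase, in free energy (low modes after Grimme, 1 M), above the reactant at its lowest located minimum.

Where does the step lead? The step shows a reaction energy of -5.3 kcal/mol at ωB97M-V/def2-TZVP//B3LYP-D3(BJ)/def2-SVP in the gas phase, in electronic energy, between the minima at the two ends of the path. It has a reaction energy of -8.4 kcal/mol at B3LYP-D3(BJ)/def2-SVP in the gas phase, in electronic energy, between the minima at the two ends of the path.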